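`C[C:6]1=[CH:1][C:8](=O)[C:3]1(C)C`

What becomes of C8-C3, C8-C1, C6-C3 and C1-C6 in `C[C:6]1=[CH:1][C:8](=O)[C:3]1(C)C>>C[C:6]([CH:1]=[C:8]=O)=[C:3](C)C`?

As drawn, from left to right, this step is an electrocyclic ring opening of a cyclobutenone to a vinylketene.

What is the reactant? It is a cyclobutenone, a four-membered ring running from C6 through C1, C8 and C3 back to C6. C6 and C1 share the ring's double bond, and C8 carries the carbonyl oxygen. C6 bears one methyl group, C1 one hydrogen, C3 two methyl groups.

What does each bond become? C8-C3 breaks, and no new pair of atoms is joined. C1-C6 drops to a single bond, while C8-C1 and C6-C3 each rise to a double bond.

What is the product? It is an open-chain vinylketene, with C8 bonded only to C1 and the oxygen.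

Barriers are told in electronic energy, at B3LYP-D3(BJ)/def2-SVP; a barrier is counted from the reactant at its lowest located minimum; the geometries are those optimised in the gas phase, and a solvent model enters by single-point energies on them. From the gas phase to a conductor-like polarizable continuum model of acetonitrile this step's barrier goes from 29.1 kcal/mol to 31.0 kcal/mol; the shift with the change of medium is +1.9 kcal/mol. Taking the 919 counted steps of the class together, the barrier shifts by a median of +1.4 kcal/mol, in eight of ten steps by +0.4 kcal/mol to +2.1 kcal/mol; this step belongs to those counted and lies within that span. For a further step that belongs to this class, add 1.4 kcal/mol to its barrier in the gas phase to estimate the one in the conductor-like model of acetonitrile; the margin on that is 1.0 kcal/mol, the span's greatest distance from the median; the margin takes up the spread of the shift: how near a continuum model comes to a real solvent is another matter; more than half of the median shift is margin here (1.0 kcal/mol of 1.4 kcal/mol): the direction carries to a further step, the size much less so. This step's barrier by the rule is 29.1 kcal/mol plus 1.4 kcal/mol, which is 30.5 kcal/mol, beside 31.0 kcal/mol computed in the conductor-like model of acetonitrile; the gap, 0.5 kcal/mol, lies inside the margin; had nothing been added, 1.9 kcal/mol would lie between the two.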